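`COC(=O)[C:10]1=[C:7](C(OC)OC)[O:8][C:4](=[O:2])[C:5]1=[O:1]`

Take nothing on trust, and begin with the drawing. The ring of the reactant has five members. C4 carries O2 and C5 carries O1, each as a carbonyl oxygen, and O8 links C4 to C7. The ester group sits on C10, next to C5, and the dimethoxymethyl group sits on C7. The step as drawn is `COC(=O)[C:10]1=[C:7](C(OC)OC)[O:8][C:4](=[O:2])[C:5]1=[O:1]>>COC(=O)[C:10]([C:7](C(OC)OC)=[O:8])=[C:5]=[O:1].[C-:4]#[O+:2]`. The step drawn here, read from left to right, is a loss of carbon monoxide from a furan-2,3-dione to an alpha-oxoketene. Two bonds break, O8-C4 and C4-C5, and C4 leaves with O2. On the other side of the arrow, O8-C7 rises to a double bond, C5-C10 rises to a double bond, C4-O2 rises to a triple bond and C10-C7 drops to a single bond.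

What might one expect from these structures? The forecaster judged C4-C5 a weak bond between two carbonyl carbons. It reasoned that stretching this bond would let the ketene at C5 develop with help from the C10-C7 double bond and the ester group. The forecaster thought that O8-C4 would last until the lone pairs of O8 could swing into the new carbonyl at C7. The forecaster expected C4-C5 to change before O8-C4, in a single stage with no intermediate. The forecaster reasoned that stable carbon monoxide and a conjugated ketene would pull the step strongly downhill, and that the transition state would therefore sit central. The forecaster argued that the ester group would lower the barrier by conjugation with the ketene.

What does the calculation say? Energies are given in electronic energy at B3LYP-D3(BJ)/def2-SVP in the gas phase, unless something else is named, and a barrier is counted from the minimum at the reactant end of the path. The bond orders are of Wiberg's kind, in the IAO basis and the charges are IAO charges.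

Where does the saddle point lie? The transition state comes at 45% of the stretch of the path in which the bonds change. How do O8-C4 and C4-C5 stand there? At 45% of the stretch of the path in which the bonds change the electronic energy at B3LYP-D3(BJ)/def2-SVP in the gas phase is 25.0 kcal/mol above the minimum at the reactant end of the path, with O8-C4 at 2.08 Å (bond order 0.23), C4-C5 at 2.08 Å (0.36). Which of the two bonds is further on? O8-C4 is further along than C4-C5 at the transition state. And does one bond really move before the other? O8-C4 reaches half of its change at 24% of the stretch of the path in which the bonds change, and C4-C5 reaches half of its change at 40% of that stretch. As to the sequence, the blind forecast that C4-C5 would change before O8-C4 along the path does not hold: along the path O8-C4 changes before C4-C5. The blind forecast that the transition state would be central does not hold: the two breaking bonds have made 67% of their change in bond order at the transition state, on average: by that measure (under 40% early, over 60% late) it is late; where it lies on the way, in per cent of the stretch, is another measure.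

How high is the climb to the saddle point? Recomputed on the same geometry, the climb comes out as a barrier in electronic energy above the minimum at the reactant end of the path at ωB97M-V/def2-TZVP//B3LYP-D3(BJ)/def2-SVP in the gas phase that comes to 25.1 kcal/mol. On the geometry's own footing, the climb comes out as a barrier in electronic energy above the minimum at the reactant end of the path at B3LYP-D3(BJ)/def2-SVP in the gas phase that comes to 25.0 kcal/mol. The blind forecast of 28.0 kcal/mol for the barrier in electronic energy above the minimum at the reactant end of the path at B3LYP-D3(BJ)/def2-SVP in the gas phase was 3.0 kcal/mol too high.

What is left of O8-C4 and C4-C5 at the last point of the stretch? At 100% of the stretch of the path in which the bonds change the electronic energy at B3LYP-D3(BJ)/def2-SVP in the gas phase is 18.8 kcal/mol above the minimum at the reactant end of the path, with O8-C4 at 2.52 Å (bond order 0.06), C4-C5 at 2.76 Å (0.03). The point at 100% of that stretch is not the path's end: its energy stands 7.0 kcal/mol above the minimum at the product end of the path. The calculation gives a reaction energy in electronic energy between the minima at the two ends of the path at B3LYP-D3(BJ)/def2-SVP in the gas phase that comes to 11.8 kcal/mol. The blind forecast that the step would run strongly downhill does not hold at this level: between these minima it is uphill in electronic energy.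

How many stages does the path run through? The blind forecast that the path would run in one stage holds: the path has a single stage.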